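The bromo member is drawn as `Br[c:1]1[n:8][n:10][cH:5][n:2][n:11]1.C[C:7]#[CH:6]>>C[C:7]1=[CH:6][C@H:5]2[N:10]=[N:8][C@:1]1(Br)[N:11]=[N:2]2`, and the 3-nitrophenyl member as `O=[N+]([O-])c1cccc(-[c:1]2[n:8][n:10][cH:5][n:2][n:11]2)c1.C[C:7]#[CH:6]>>C[C:7]1=[CH:6][C@@H:5]2[N:10]=[N:8][C@@:1]1(c1cccc([N+](=O)[O-])c1)[N:11]=[N:2]2`. The two reactions shown share their class: either one, taken from left to right as drawn, is a Diels-Alder reaction of an azine with an alkyne.

The bromo member and the 3-nitrophenyl member differ in the group on C1: a bromine atom in the bromo member, a 3-nitrophenyl group in the 3-nitrophenyl member. On the left-hand side of each reaction stand two molecules. One is a six-membered ring of the atoms C1, N8, N10, C5, N2 and N11, with its two carbon atoms, C1 and C5, opposite each other across the ring. The other is propyne, whose triple bond joins C7, the carbon with the methyl group, to C6, the carbon with hydrogen. On the right-hand side of each reaction stands one molecule, a bicyclic structure with C1 and C5 as its bridgeheads, linked by three bridges of two atoms each: C7 and C6, N8 and N10, N11 and N2. Two bonds are new on the right-hand side, C1-C7 and C5-C6. C7-C6 is a double bond there in place of a triple bond. The ring bonds C1-N8, C1-N11, N2-C5 and N10-C5 each drop to a single bond, and N8-N10 and N11-N2 each rise to a double bond. The changed group sits directly on C1, an atom whose bonds change: on the left-hand side on the ring carbon between N8 and N11, on the right-hand side on the bridgehead bonded to C7, N8 and N11. In the 3-nitrophenyl member, C1 is bonded to a carbon of the benzene ring, and the nitro group stands further off, at the meta position of that ring.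

Neither kind of energy has structures of its own: structures and harmonic frequencies are those of B3LYP-D3(BJ)/def2-SVP; what is compared throughout is the reaction energy at B3LYP-D3(BJ)/def2-SVP in the gas phase; both reaction energies are defined alike: the difference between the separate, relaxed molecules of the two sides, with the left-hand side subtracted; lower means more negative or less positive, and a lower member is named only where the two differ by more than 1.0 kcal/mol; free energy is meant at 298.15 K, with each molecule as an ideal gas at 1 atm; where two molecules become one, the free motion of two is traded for vibration in one, and the entropy so lost puts the reaction energy in free energy above the electronic one. Taken in electronic energy, the reaction energy is -39.8 kcal/mol in the bromo member's case and -36.2 kcal/mol in the 3-nitrophenyl member's: the bromo member is lower in reaction energy by 3.6 kcal/mol. In free energy the reaction energy of the bromo member is -23.8 kcal/mol and that of the 3-nitrophenyl member -20.2 kcal/mol; the difference comes to 3.6 kcal/mol, and the lower value belongs to the bromo member. Subtracting the bromo member's reaction energy from the 3-nitrophenyl member's gives the energy of a formal exchange: the 3-nitrophenyl member's reaction forwards, the bromo member's backwards. Between electronic energy and free energy the shifts in reaction energy are +16.0 kcal/mol for the bromo member, +16.0 kcal/mol for the 3-nitrophenyl member: the difference stays at +3.6 kcal/mol, the same to the tenth. The count for this class covers 100 pairs built from 84 reactions: a pair's difference changes by a median of 1.0 kcal/mol, against 16.9 kcal/mol for a reaction energy alone, both as sizes; in eight pairs out of ten the change is 1.6 kcal/mol or less; a lower member is named in electronic energy in 82 pairs; in free energy that member stays lower in 77, gives way in none, and the call is too close in 5; the pairs counted for the class include this pair. If a further pair from the class is to be judged, the difference in electronic energy serves as the estimate in free energy, to within 1.6 kcal/mol eight times out of ten; the ranking is kept in 77 of 82 ranked pairs; one reaction energy alone shifts by 16.9 kcal/mol in the median, at least double the 1.0 kcal/mol of a difference; what is measured is the change of the kind of energy, not the error of the harmonic treatment. In this pair the difference is the same to the tenth at both settings, within the rule's 1.6 kcal/mol; and the bromo member keeps the lower reaction energy from electronic energy to free energy.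

How often such an estimate holds was counted on some computed cases of the class; for further cases it may hold less often.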